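Let us put the drawing on the board and ask which bonds have to be made and which broken: `C[N:2]=[N+:5]=[N-:4].C[C:9]#[C:3]c1ccccc1Cl>>C[n:2]1[n:5][n:4][c:9](C)[c:3]1-c1ccccc1Cl`. N2-C3 forms and N4-C9 forms. Those are the two new bonds, and as drawn nothing breaks outright: N2-N5, N5-N4 and C3-C9 stay on as connections between the same atoms.

We should be clear about who is who. N2 carries the methyl group of the azide, N5 is the central nitrogen with its formal positive charge, and N4 is the terminal nitrogen with its formal negative charge. On the other partner, C3 carries the chlorophenyl ring and C9 carries a methyl group. So the nitrogen with the methyl group ends up bonded to the carbon with the aryl ring, and the terminal nitrogen to the carbon with the methyl group. The product ring has five atoms: N2, N5, N4, C9 and C3.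

As drawn, from left to right, this step is a 1,3-dipolar cycloaddition of an azide to an alkyne.

At the saddle point of this step, the reacting atoms form a ring of five atoms. That saddle point and the minima on both sides were optimised at B3LYP-D3(BJ)/def2-SVP, and every other level we use is a single point on those structures. How far does the barrier differ from level to level? And how high is it at each one?

What follows is electronic energy at B3LYP-D3(BJ)/def2-SVP in the gas phase wherever nothing else is named, with each barrier counted from the separated molecules.

We begin with the single point at B3LYP/6-31G(d). With B3LYP-D3(BJ)/def2-SVP as the reference, B3LYP/6-31G(d)//B3LYP-D3(BJ)/def2-SVP gives a barrier, counted from the separated molecules, that is 8.0 kcal/mol higher, in electronic energy in the gas phase. Now we write up the single point at PBE0-D3(BJ)/def2-SVP. With B3LYP-D3(BJ)/def2-SVP as the reference, PBE0-D3(BJ)/def2-SVP//B3LYP-D3(BJ)/def2-SVP moves the barrier, counted from the separated molecules, by no more than 0.1 kcal/mol, which counts as about the same, in electronic energy in the gas phase.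

Now for the barriers themselves, taken in the same order. The geometry's own level gives a barrier of 13.7 kcal/mol at B3LYP-D3(BJ)/def2-SVP in the gas phase, in electronic energy, above the separated molecules. Our first single point gives a barrier of 21.7 kcal/mol at B3LYP/6-31G(d)//B3LYP-D3(BJ)/def2-SVP in the gas phase, in electronic energy, above the separated molecules. Our second gives a barrier of 13.8 kcal/mol at PBE0-D3(BJ)/def2-SVP//B3LYP-D3(BJ)/def2-SVP in the gas phase, in electronic energy, above the separated molecules.

That leaves the two ends of the step, the azide and the alkyne on one side and the ring on the other. The calculation arrives at a -72.5 kcal/mol reaction energy at B3LYP-D3(BJ)/def2-SVP in the gas phase, in electronic energy, between the separate, relaxed molecules of the two sides. The first single point brings a -64.3 kcal/mol reaction energy at B3LYP/6-31G(d)//B3LYP-D3(BJ)/def2-SVP in the gas phase, in electronic energy, between the separate, relaxed molecules of the two sides. The second brings a -81.7 kcal/mol reaction energy at PBE0-D3(BJ)/def2-SVP//B3LYP-D3(BJ)/def2-SVP in the gas phase, in electronic energy, between the separate, relaxed molecules of the two sides.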